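We have `C[C:6](Cl)=[C:7]=O.CC(C)C=[C:2]=[O:4]>>CC(C)/C=[C:2]1\[C@:6](C)(Cl)[C:7](=O)[O:4]1` on the board, and the bonds to settle are these: C6-C2 forms and C7-O4 forms. Nothing breaks outright; C6-C7 drops to a single bond, and C2-O4 drops to a single bond. As drawn, from left to right, this step is a [2+2] cycloaddition of two ketenes to a 4-alkylidene beta-lactone (the diketene type).

Let us read the drawn product slowly. C2, C6, C7 and O4 make a four-membered ring. C6 carries the methyl group and the chlorine, C7 carries a carbonyl oxygen outside the ring, and C2 holds a double bond to the carbon bearing the isopropyl group, also outside the ring.

We have one set of structures for all of this: the saddle point and the minima on both sides were optimised at B3LYP-D3(BJ)/def2-SVP, and every other level we write up is a single point on those geometries. Three questions go on the board. How high is the barrier at each level, for this one saddle point? What reaction energy does each level give? And how far does each barrier differ from the one at the level of the geometry?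

Before we write any energy, we fix our convention: unless something else is named, an energy here is an electronic energy at B3LYP-D3(BJ)/def2-SVP in the gas phase, and a barrier is counted from the separated molecules. We start the column with a barrier of 18.6 kcal/mol in electronic energy above the separated molecules at B3LYP-D3(BJ)/def2-SVP in the gas phase. Next in the column we write a barrier of 26.0 kcal/mol in electronic energy above the separated molecules at B3LYP/def2-SVP//B3LYP-D3(BJ)/def2-SVP in the gas phase. Beside it stands a barrier of 19.6 kcal/mol in electronic energy above the separated molecules at PBE0-D3(BJ)/def2-TZVP//B3LYP-D3(BJ)/def2-SVP in the gas phase. The same saddle point then yields a barrier of 23.0 kcal/mol in electronic energy above the separated molecules at M06-2X/6-311+G(d,p)//B3LYP-D3(BJ)/def2-SVP in the gas phase. Two entries remain, and the one we take now is a barrier of 24.8 kcal/mol in electronic energy above the separated molecules at ωB97X-D/def2-TZVP//B3LYP-D3(BJ)/def2-SVP in the gas phase. The column closes with a barrier of 22.0 kcal/mol in electronic energy above the separated molecules at ωB97M-V/def2-TZVP//B3LYP-D3(BJ)/def2-SVP in the gas phase.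

What of the whole step, from the two ketenes to the drawn product? A second column starts with a -36.2 kcal/mol reaction energy in electronic energy between the separate, relaxed molecules of the two sides at B3LYP-D3(BJ)/def2-SVP in the gas phase. Under it we put a -30.3 kcal/mol reaction energy in electronic energy between the separate, relaxed molecules of the two sides at B3LYP/def2-SVP//B3LYP-D3(BJ)/def2-SVP in the gas phase. The next line carries a -38.0 kcal/mol reaction energy in electronic energy between the separate, relaxed molecules of the two sides at PBE0-D3(BJ)/def2-TZVP//B3LYP-D3(BJ)/def2-SVP in the gas phase. Then comes a -35.0 kcal/mol reaction energy in electronic energy between the separate, relaxed molecules of the two sides at M06-2X/6-311+G(d,p)//B3LYP-D3(BJ)/def2-SVP in the gas phase. We add a -34.6 kcal/mol reaction energy in electronic energy between the separate, relaxed molecules of the two sides at ωB97X-D/def2-TZVP//B3LYP-D3(BJ)/def2-SVP in the gas phase. This column closes with a -36.2 kcal/mol reaction energy in electronic energy between the separate, relaxed molecules of the two sides at ωB97M-V/def2-TZVP//B3LYP-D3(BJ)/def2-SVP in the gas phase.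

Now we go back to the barriers and set each one beside the number from the level of the geometry, keeping the same order of lines. On the opening line, set against B3LYP-D3(BJ)/def2-SVP, B3LYP/def2-SVP//B3LYP-D3(BJ)/def2-SVP raises the barrier, counted from the separated molecules, by 7.4 kcal/mol, both in electronic energy in the gas phase. On the next line, set against B3LYP-D3(BJ)/def2-SVP, PBE0-D3(BJ)/def2-TZVP//B3LYP-D3(BJ)/def2-SVP moves the barrier, counted from the separated molecules, by 1.0 kcal/mol, which counts as about the same, both in electronic energy in the gas phase. Moving down the board, set against B3LYP-D3(BJ)/def2-SVP, M06-2X/6-311+G(d,p)//B3LYP-D3(BJ)/def2-SVP raises the barrier, counted from the separated molecules, by 4.4 kcal/mol, both in electronic energy in the gas phase. One line further on, set against B3LYP-D3(BJ)/def2-SVP, ωB97X-D/def2-TZVP//B3LYP-D3(BJ)/def2-SVP raises the barrier, counted from the separated molecules, by 6.2 kcal/mol, both in electronic energy in the gas phase. On the closing line, set against B3LYP-D3(BJ)/def2-SVP, ωB97M-V/def2-TZVP//B3LYP-D3(BJ)/def2-SVP raises the barrier, counted from the separated molecules, by 3.4 kcal/mol, both in electronic energy in the gas phase.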